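Before trusting any number for this step, look at what is drawn. In `CO[CH:9]=[C:5]=O` a methoxy group stands on C9, and C9 is doubly bonded to C5, the central carbon of the ketene. In `FC(F)(F)C=[C:4]=[O:3]` the trifluoromethyl group stands on the carbon next to C4, and C4 carries the doubly bonded O3.

As drawn, from left to right, this step is a [2+2] cycloaddition of two ketenes to a 4-alkylidene beta-lactone (the diketene type).

What must change to reach `CO[C@H:9]1[C:5](=O)[O:3]/[C:4]1=C\C(F)(F)F`? C9-C4 forms and C5-O3 forms. C9-C5 drops to a single bond, and C4-O3 drops to a single bond. The product carries a ring of four atoms, with the methoxy group still on C9 and the trifluoromethyl group now at the far end of the double bond that leaves C4.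

A careful reader next asks where the structures come from. The saddle point and the minima on both sides were optimised at B3LYP-D3(BJ)/def2-SVP in gas phase, and every other level named below is a single point on those structures. What does an energy mean in this account? What follows is electronic energy at B3LYP-D3(BJ)/def2-SVP in the gas phase wherever nothing else is named, with each barrier counted from the separated molecules.

How high is the saddle point, then? The calculation finds a barrier of 8.8 kcal/mol in electronic energy above the separated molecules at B3LYP-D3(BJ)/def2-SVP in the gas phase. And what separates the two ends of the step? The step has a reaction energy in electronic energy between the separate, relaxed molecules of the two sides at B3LYP-D3(BJ)/def2-SVP in the gas phase that comes to -35.8 kcal/mol.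

Those two numbers belong to one level, which leaves an open question: what do other levels say for this same saddle point, and by how much do their numbers differ? Take ωB97M-V/def2-TZVP next. This single point yields a barrier of 11.5 kcal/mol in electronic energy above the separated molecules at ωB97M-V/def2-TZVP//B3LYP-D3(BJ)/def2-SVP in the gas phase. What of the two ends? Here the step has a reaction energy in electronic energy between the separate, relaxed molecules of the two sides at ωB97M-V/def2-TZVP//B3LYP-D3(BJ)/def2-SVP in the gas phase that comes to -36.0 kcal/mol. How large is the shift in the barrier? Going from B3LYP-D3(BJ)/def2-SVP to ωB97M-V/def2-TZVP//B3LYP-D3(BJ)/def2-SVP, in electronic energy in the gas phase, raises the barrier, counted from the separated molecules, by 2.6 kcal/mol.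

A sceptic wants one further level before stopping. The remaining single point yields a barrier of 11.7 kcal/mol in electronic energy above the separated molecules at ωB97X-D/6-311+G(d,p)//B3LYP-D3(BJ)/def2-SVP in the gas phase. For the two ends, the step has a reaction energy in electronic energy between the separate, relaxed molecules of the two sides at ωB97X-D/6-311+G(d,p)//B3LYP-D3(BJ)/def2-SVP in the gas phase that comes to -35.0 kcal/mol. And the shift in the barrier against the level of the geometry? Going from B3LYP-D3(BJ)/def2-SVP to ωB97X-D/6-311+G(d,p)//B3LYP-D3(BJ)/def2-SVP, in electronic energy in the gas phase, raises the barrier, counted from the separated molecules, by 2.8 kcal/mol.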